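Before any number is quoted, look at what is drawn. The first reactant, `CS[c:1]1[cH:3][cH:9][cH:4]o1`, is a five-membered ring with one oxygen atom, and it carries a methylsulfanyl group on C1. C1 and C4 are the two ring carbons bonded to that oxygen; C4 carries only hydrogen, as do C3 and C9 between them. The second reactant, `[CH2:6]=[CH2:2]`, has two methylene ends, C6 and C2, with nothing else attached. In the product `CS[C@:1]12[CH:3]=[CH:9][C@H:4]([CH2:2][CH2:6]1)O2` two new bonds appear. C1-C6 forms at the carbon that bears sulfur, and C4-C2 forms at the unsubstituted carbon. C1-C3 drops to a single bond, C9-C4 drops to a single bond, C6-C2 drops to a single bond, and C3-C9 rises to a double bond. The oxygen ends as a bridge between C1 and C4. At the transition state the reacting atoms form a ring of six atoms.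

How high is the barrier of this step? A sceptic asks back: in which kind of energy, counted from where, and at which level? A convention has to come first: what follows is electronic energy at ωB97M-V/def2-TZVP on geometries from B3LYP-D3(BJ)/def2-SVP in the gas phase wherever nothing else is named, with each barrier counted from the separated molecules. Under that convention the saddle point stands at a barrier of 23.3 kcal/mol in electronic energy above the separated molecules at ωB97M-V/def2-TZVP//B3LYP-D3(BJ)/def2-SVP in the gas phase.

What does the vibrational ground state add? With it the calculation gives a barrier of 25.3 kcal/mol in electronic energy with zero-point energy above the separated molecules at ωB97M-V/def2-TZVP//B3LYP-D3(BJ)/def2-SVP in the gas phase. And the thermal terms? The next kind is a barrier of 24.0 kcal/mol in enthalpy above the separated molecules at ωB97M-V/def2-TZVP//B3LYP-D3(BJ)/def2-SVP in the gas phase. What happens once two molecules are counted as becoming one species? The same saddle point then shows a barrier of 37.1 kcal/mol in free energy (harmonic, 1 atm) above the separated molecules at ωB97M-V/def2-TZVP//B3LYP-D3(BJ)/def2-SVP in the gas phase. For the size of that step, going from electronic energy to free energy (harmonic, 1 atm) at B3LYP-D3(BJ)/def2-SVP in the gas phase raises the barrier, counted from the separated molecules, by 13.8 kcal/mol.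

How far does this figure depend on the softest vibrations? In the treatment after Grimme each vibration's entropy is placed between that of a harmonic oscillator and that of a free rotor, closer to the rotor the softer the vibration is, while zero-point energy and enthalpy stay harmonic. Treated that way, the result is a barrier of 37.0 kcal/mol in free energy (low modes after Grimme, 1 atm) above the separated molecules at ωB97M-V/def2-TZVP//B3LYP-D3(BJ)/def2-SVP in the gas phase. Which standard state is meant? The other choice yields a barrier of 35.1 kcal/mol in free energy (low modes after Grimme, 1 M) above the separated molecules at ωB97M-V/def2-TZVP//B3LYP-D3(BJ)/def2-SVP in the gas phase.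

What remains to be asked is the level of theory, with the geometries kept as they are. Set side by side, on the geometries optimised at B3LYP-D3(BJ)/def2-SVP, the saddle point's and those of the minima on both sides, the barrier in electronic energy above the separated molecules in the gas phase comes to 19.6 kcal/mol at B3LYP-D3(BJ)/def2-SVP, 23.3 kcal/mol at B3LYP-D3(BJ)/def2-TZVP, 15.9 kcal/mol at PBE0-D3(BJ)/def2-SVP, 25.4 kcal/mol at ωB97X-D/def2-TZVP and 23.3 kcal/mol at ωB97M-V/def2-TZVP. Against the geometry's own level, in electronic energy in the gas phase, the change from B3LYP-D3(BJ)/def2-SVP to B3LYP-D3(BJ)/def2-TZVP//B3LYP-D3(BJ)/def2-SVP raises the barrier, counted from the separated molecules, by 3.7 kcal/mol. With the other functional in the same basis, in electronic energy in the gas phase, the change from B3LYP-D3(BJ)/def2-SVP to PBE0-D3(BJ)/def2-SVP//B3LYP-D3(BJ)/def2-SVP lowers the barrier, counted from the separated molecules, by 3.6 kcal/mol. Finally, in electronic energy in the gas phase, the change from B3LYP-D3(BJ)/def2-SVP to ωB97X-D/def2-TZVP//B3LYP-D3(BJ)/def2-SVP raises the barrier, counted from the separated molecules, by 5.8 kcal/mol.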